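Question: which bonds have to be made and which have to change in `N#CC[N:8]=[N+:1]=[N-:7].c1cncc([C:2]#[CH:9])c1>>N#CC[n:8]1[n:1][n:7][c:2](-c2cccnc2)[cH:9]1`, and what stands at each reacting atom?

The step drawn here, read from left to right, is a 1,3-dipolar cycloaddition of an azide to an alkyne.

Two bonds have to be made, N8-C9 and N7-C2, and no bond is broken outright. Three bonds already present lose bond order. N8-N1 and N1-N7, drawn as double bonds in the azide, become aromatic ring bonds of the product, and C9-C2, drawn as a triple bond in the alkyne, becomes a ring bond as well.

The azide is a chain of three nitrogen atoms. N8 is the end that carries the substituent, N1 is the central atom with the formal positive charge, and N7 is the bare end with the formal negative charge. The molecule is neutral overall. The substituent on N8 is a cyanomethyl group: a methylene carbon with two hydrogens that bears a cyano group. That cyano group stands two atoms away from N8 and is drawn unchanged on both sides of the reaction.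

The alkyne has its triple bond at the end of the molecule. C9 is the terminal carbon and bears one hydrogen. C2 is the inner carbon and is bonded to a pyridine ring. That six-membered ring is attached to C2 through the ring carbon next but one to the ring nitrogen, and it is also drawn unchanged on both sides.

The new ring of the product is a five-membered triazole of three nitrogen atoms and two carbon atoms, and it carries no formal charges as drawn. N8 bears the cyanomethyl group and C2 the pyridine ring, with C9 and its hydrogen between them, while N1 and N7 bear no substituent.

Counted from the separated molecules; in this class two molecules meet at the saddle point; all at B3LYP-D3(BJ)/def2-SVP, geometries and harmonic frequencies too, as ideal gases at 298.15 K and 1 atm each.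

From electronic to Gibbs free energy a barrier adds three changes: zero-point energy, thermal enthalpy, and entropy times minus the temperature.

This reaction's barrier: 13.9 kcal/mol in electronic energy, 26.2 kcal/mol in free energy; the correction is +12.3 kcal/mol.

Two molecules become one unit at the saddle point, so free motion turns into vibration: the entropy term alone comes to +12.0 kcal/mol.

Over 132 counted reactions of the class: a median of +12.4 kcal/mol, +11.5 kcal/mol to +14.1 kcal/mol for four in five; here it lies inside that range.

A margin of 1.7 kcal/mol around the electronic barrier plus 12.4 kcal/mol took in at least four in five of these reactions: keep it for a further reaction.

For this reaction the sum is 26.3 kcal/mol, the computed barrier 26.2 kcal/mol: a gap of 0.1 kcal/mol, inside the margin.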